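The same two starting structures, `C[Si](C)(C)OC[C:6]#[CH:4]` and `C[S:3][OH:1]`, can combine in two ways, and the paths differ in where the sulfur goes. The alkyne has two carbons with different neighbours: C4 is the terminal carbon and bears one hydrogen, while C6 bears the methylene group that leads to the silyl ether oxygen. In the other molecule, S3 carries a methyl group and is joined to O1, which holds H1. On the sulfur at less substituted carbon path, drawn as `C[Si](C)(C)OC[C:6]#[CH:4].C[S:3][OH:1]>>C[Si](C)(C)OC/[CH:6]=[CH:4]/[S@@:3](C)=[O:1]`, C4-S3 forms, C6-H1 forms and O1-H1 breaks, giving `C[S@@](=O)/C=C/CO[Si](C)(C)C`. On the sulfur at more substituted carbon path, drawn as `C[Si](C)(C)OC[C:6]#[CH:4].C[S:3][OH:1]>>C[Si](C)(C)OC[C:6](=[CH2:4])[S@@:3](C)=[O:1]`, C6-S3 forms, C4-H1 forms and O1-H1 breaks, giving `[CH2:4]=[C:6](CO[Si](C)(C)C)[S@@:3](C)=[O:1]`. Each path moves H1 from oxygen to carbon and joins S3 to the other alkyne carbon in the same step. Both products keep a carbon-carbon double bond where the triple bond stood, and O1 is drawn double-bonded to S3. The two paths share the breaking bond and differ in the pairing of the remaining atoms. What do the three changing bonds look like at each transition state? How high is each barrier? Where does each transition state stand along its path?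

Bond orders are Wiberg bond orders in the IAO basis, at B3LYP-D3(BJ)/def2-SVP. With S3 heading to C4, the optimised structure shows 1.46 Å for C6-H1 and 2.32 Å for C4-S3 and 1.16 Å for O1-H1 at the transition state of the sulfur at less substituted carbon path. For the two new bonds, C4-S3 has covered 49% of the way to its product bond order, and C6-H1 has covered 38% of the way to its product bond order. For the breaking bond, O1-H1 has covered 32% of the way to its product bond order.

With S3 heading to C6, the rival saddle point has 1.44 Å for C4-H1 and 2.36 Å for C6-S3 and 1.17 Å for O1-H1 at the transition state of the sulfur at more substituted carbon path. Of its two new bonds, C6-S3 has covered 44% of the way to its product bond order, and C4-H1 has covered 38% of the way to its product bond order.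

The energies come next. The setting, unless another is named: electronic energy, ωB97M-V/def2-TZVP//B3LYP-D3(BJ)/def2-SVP, the gas phase; a barrier is measured from the separated molecules. For the two saddle points, from the sulfur at less substituted carbon path to the sulfur at more substituted carbon path the barrier in electronic energy above the separated molecules at ωB97M-V/def2-TZVP//B3LYP-D3(BJ)/def2-SVP in the gas phase goes down by 1.5 kcal/mol, from 13.1 kcal/mol to 11.6 kcal/mol. In the calculation, the sulfur at more substituted carbon path is favoured over the sulfur at less substituted carbon path, of the paths computed.

Where, then, do the two transition states stand along their paths? The transition state of the sulfur at less substituted carbon path is early, and the transition state of the sulfur at more substituted carbon path is central. The bond that both paths break allows a direct comparison. In length, O1-H1 at the transition state of the sulfur at less substituted carbon path, 1.16 Å, and that bond at the transition state of the sulfur at more substituted carbon path, 1.17 Å, are about the same. In bond order, the share of its change in bond order that O1-H1 has made at the transition state of the sulfur at more substituted carbon path, 39%, is larger than that at the transition state of the sulfur at less substituted carbon path, 32%. Within each path, the breaking bond can be set beside a new one. On one side, at the transition state of the sulfur at less substituted carbon path, O1-H1 is less advanced than C4-S3. On the other, O1-H1 and C4-H1 are about equally far along at the transition state of the sulfur at more substituted carbon path.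

The two products can be compared as well: the reaction energy in electronic energy between the separate, relaxed molecules of the two sides at ωB97M-V/def2-TZVP//B3LYP-D3(BJ)/def2-SVP in the gas phase on the sulfur at less substituted carbon path, -31.8 kcal/mol, and that on the sulfur at more substituted carbon path, -32.4 kcal/mol, are about the same. A second comparison of barriers closes the account: the barrier in electronic energy above the separated molecules at B3LYP-D3(BJ)/def2-SVP in the gas phase on the sulfur at less substituted carbon path, 6.3 kcal/mol, and that on the sulfur at more substituted carbon path, 5.7 kcal/mol, are about the same.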